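Somebody handed this reaction sees the drawn structures, the bonds that change, the level and the medium. What that person cannot see is any energy, any distance at the saddle point or any bond order from the calculation. The step as drawn is `CCC[C:7](=[O:3])[CH:6]=[C:5]=[O:10].[CH2:1]=[O:4]>>CCC[C:7]1=[CH:6][C:5](=[O:10])[O:4][CH2:1][O:3]1`. As drawn, from left to right, this step is a [4+2] cycloaddition of an alpha-oxoketene with a carbonyl compound to a 1,3-dioxin-4-one. Partner A is `CCC[C:7](=[O:3])[CH:6]=[C:5]=[O:10]`, which bears O3, C5, C6, C7 and O10, and partner B is `[CH2:1]=[O:4]`, which bears C1 and O4.

Start with the drawing. O3 is the carbonyl oxygen on C7, and C7 also carries the propyl chain. C6 joins C7 to C5, and C5 is the central carbon of the ketene and carries O10. The new bonds are O3-C1 and C5-O4. The product is a six-membered ring with two oxygens in it. A synthetic chemist asks two things of such a drawing: how hard the step is, and what the saddle point looks like.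

The forecaster reasoned that C5 would be strongly electrophilic because O10 and the acyl group on C6 would pull electrons from it. It reasoned that O3 would be a reasonable nucleophile toward C1. It argued that both new bonds would pair a lone-pair donor with an electron-poor carbon. The forecaster concluded that the addition should be facile, and it guessed a figure for the barrier. The forecaster judged the attack of O4 on C5 to be the stronger of the two interactions. It expected C5-O4 to be the shorter distance at the transition state and O3-C1 the longer, and it guessed a figure for each. The forecaster thought the step strongly exothermic since a stable ring is made, and it expected an early transition state.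

Now the energies. The level is B3LYP-D3(BJ)/def2-SVP in the gas phase and the energies are given in enthalpy, unless something else is named; a barrier is counted from the complex of the two partners. The climb out of the complex has several readings. One is a barrier of 7.6 kcal/mol in enthalpy above the complex of the two partners at ωB97M-V/def2-TZVP//B3LYP-D3(BJ)/def2-SVP in the gas phase. Another is a barrier of 5.9 kcal/mol in enthalpy above the complex of the two partners at B3LYP-D3(BJ)/def2-TZVP//B3LYP-D3(BJ)/def2-SVP in the gas phase. A third is a barrier of 4.1 kcal/mol in enthalpy above the complex of the two partners at B3LYP-D3(BJ)/6-31G(d)//B3LYP-D3(BJ)/def2-SVP in the gas phase. The working figure is a barrier of 4.0 kcal/mol in enthalpy above the complex of the two partners at B3LYP-D3(BJ)/def2-SVP in the gas phase. The blind forecast of 12.0 kcal/mol for the barrier in enthalpy above the complex of the two partners at B3LYP-D3(BJ)/def2-SVP in the gas phase lies 8.0 kcal/mol over the calculated value.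

What does the climb pay for? The electronic distortion energy of partner B at B3LYP-D3(BJ)/def2-SVP in the gas phase, 1.1 kcal/mol, is smaller than that of partner A, 9.7 kcal/mol. Against that distortion stands an electronic interaction energy of -13.2 kcal/mol between the two distorted partners at the transition state at B3LYP-D3(BJ)/def2-SVP in the gas phase. On the orbital side, the gap from the HOMO of partner A to the LUMO of partner B at B3LYP-D3(BJ)/def2-SVP, 5.7 eV, and the gap from the HOMO of partner B to the LUMO of partner A at B3LYP-D3(BJ)/def2-SVP, 5.7 eV, are about the same.

Next, the two ring-closing distances. The optimised saddle point has O3-C1 at 2.19 Å at the transition state. The forecast of 2.20 Å for O3-C1 is 0.01 Å longer than the calculated value and counts as a hit. The other new bond stands at C5-O4 at 2.20 Å. The forecast of 1.80 Å for C5-O4 is 0.40 Å shorter than the calculated value. The finished ring has O3-C1 at 1.42 Å at the product end of the path and C5-O4 at 1.39 Å.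

How far have the bonds come at the saddle point? Charges are IAO charges and bond orders are Wiberg bond orders in the IAO basis. The bond order of O3-C1 at the transition state, 0.17, and that of C5-O4, 0.15, are about the same. The old framework of partner A shows C7-C6 with a bond order of 1.16 at the transition state, C6-C5 with a bond order of 1.50 and O3-C7 with a bond order of 1.66. On average the two forming bonds stand at 15% of their change in bond order. The blind forecast that the transition state would be early holds: the saddle point is early.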